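At the reactant end of the path stands `C=[C:3](C)[CH2:2]/[C:1](NN)=[N:7]/C`, with every bond as drawn. C1 is the amidine carbon: it bears the hydrazino group, is doubly bonded to N7, and is singly bonded to the methylene carbon C2. N7 carries a methyl group. C2 in turn is bonded to C3, the substituted carbon of an isopropenyl unit, which bears a methyl group and a terminal methylene. The product is `C=[C:3](C)[N:7](C)[C:1](NN)=[CH2:2]`. In it C3 sits on N7, and C2 has become a terminal methylene on C1. The whole change is written `C=[C:3](C)[CH2:2]/[C:1](NN)=[N:7]/C>>C=[C:3](C)[N:7](C)[C:1](NN)=[CH2:2]`.

Reading the two structures against each other gives the list of events. N7-C3 forms. C3-C2 breaks. C1-C2 rises to a double bond, and N7-C1 drops to a single bond. The isopropenyl group thus moves from one end of the chain C2, C1, N7 to the other end, and the double bond of that chain changes sides. The atoms C3, C2, C1 and N7 are the ones involved, and at the transition state the reacting atoms form a ring of four atoms.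

Several things are open. How high is the barrier of such a shift? Where on the path does the transition state lie? How does N7-C3 stand against C3-C2 at that point? Does the path pass through any intermediate stage?

Two conventions are needed for what comes next. For the energies, the level is B3LYP-D3(BJ)/def2-SVP in the gas phase and the energies are given in electronic energy, unless something else is named; a barrier is counted from the minimum at the reactant end of the path. For the bonds, by bond order is meant the Wiberg bond order in the IAO basis, by charge the IAO charge.

On the last question, the path runs in one stage. The place to look at is then the top of the profile, where C3 is held between the carbon it leaves and the nitrogen it joins, and both distances to C3 are worth reading there. The calculation finds that 36% into the stretch of the path in which the bonds change, the electronic energy at B3LYP-D3(BJ)/def2-SVP in the gas phase stands at 63.7 kcal/mol above the minimum at the reactant end of the path; N7-C3 is 1.58 Å long (bond order 0.76), C3-C2 is 1.82 Å long (0.66). This point is the saddle point itself: the transition state comes at 36% of the stretch of the path in which the bonds change. As for its character, judged by how far the bond changes have come, the transition state is central. On the two bonds to the migrating carbon, at the transition state, C3-C2 is less advanced than N7-C3.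

The height of the profile at that point is the cost of the shift, computed as a barrier of 63.7 kcal/mol in electronic energy above the minimum at the reactant end of the path at B3LYP-D3(BJ)/def2-SVP in the gas phase. A single-point energy on the same geometries yields a barrier of 64.4 kcal/mol in electronic energy above the minimum at the reactant end of the path at ωB97M-V/def2-TZVP//B3LYP-D3(BJ)/def2-SVP in the gas phase.

What remains to look at is the product end of the path. There C3 belongs to N7, C2 is a free methylene terminus on C1, and the energy tells where the product side stands against the starting minimum. In the computed path, 100% into the stretch of the path in which the bonds change, the electronic energy at B3LYP-D3(BJ)/def2-SVP in the gas phase stands at 13.9 kcal/mol above the minimum at the reactant end of the path; N7-C3 is 1.43 Å long (bond order 1.00), C3-C2 is 2.77 Å long (0.01).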